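Let us put the reaction on the board: `C[C:9]#[C:1]C.Fc1c(F)c(F)c([S:8][OH:3])c(F)c1F>>C/[CH:9]=[C:1](\C)[S@:8](c1c(F)c(F)c(F)c(F)c1F)=[O:3]`. C1 and C9 are the two carbons of the triple bond, and each carries one methyl group. S8 carries the pentafluorophenyl ring and O3, and O3 carries H3. As drawn, from left to right, this step is a syn addition of a sulfenic acid to an alkyne over five centres, giving the vinyl sulfoxide. Partner A is `C[C:9]#[C:1]C`, which bears C1 and C9, and partner B is `[OH:3][S:8]c1c(F)c(F)c(F)c(F)c1F`, which bears O3, H3 and S8.

Reading across, we see two bonds form, C9-H3 and C1-S8, and one break, O3-H3. C9-C1 is drawn triple on the left and double on the right, and S8-O3 is drawn single on the left and double on the right. In the product, C9 bears the former H3 and a methyl group, C1 bears S8 and a methyl group, and O3 stays on S8 as the sulfoxide oxygen. So H3 has to travel from O3 to C9, and S8 has to bond to C1. How long are these three bonds at the saddle point? Does H3 pass across in one concerted motion with the sulfur bond, or on its own?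

The optimised structure has lengths of 1.36 Å for C9-H3 and 2.45 Å for C1-S8 and 1.24 Å for O3-H3 at the transition state. To talk about progress we need a yardstick: the bond orders are of Wiberg's kind, in the IAO basis and the charges are IAO charges, at B3LYP-D3(BJ)/def2-SVP. How far has each bond come? For the two bonds at H3, C9-H3 has covered 45% of the way to its product bond order at the transition state, and O3-H3 has covered 47% of the way to its product bond order. On the sulfur side, C1-S8 has covered 37% of the way to its product bond order. At the transition state, O3-H3 and C9-H3 are about equally far along, and along the path O3-H3 and C9-H3 change together. Where does that place the saddle point between the two ends? The three forming and breaking bonds have made 43% of their change in bond order on average at the transition state, and the transition state is central. The path has a single stage.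

What moves in the reaction coordinate? We find a single imaginary frequency of 1158i cm-1. C9-H3 makes up 49% of the stretching of the three forming and breaking bonds in the imaginary mode, and O3-H3 makes up 51% of the stretching of the three forming and breaking bonds in the imaginary mode. For the sulfur bond, C1-S8 makes up 0% of the stretching of the three forming and breaking bonds in the imaginary mode.

Which partner gives electrons? Partner B has given up 0.04 e of charge at the transition state, and partner A has taken up 0.04 e of charge at the transition state. Within partner B, we can follow S8, with a charge of 0.41 e on S8 at the reactant end of the path and, on reaching the saddle point, a charge of 0.65 e on S8 at the transition state.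

We turn now to energies, and here the level is ωB97M-V/def2-TZVP//B3LYP-D3(BJ)/def2-SVP in the gas phase, the energies are given in free energy (harmonic, 1 atm) and a barrier is counted from the separated molecules, unless something else is named. What does it cost to bend each partner into shape? The electronic distortion energy of partner B at B3LYP-D3(BJ)/def2-SVP in the gas phase, 31.4 kcal/mol, is larger than that of partner A, 18.3 kcal/mol. Against that cost stands an electronic interaction energy of -36.7 kcal/mol between the two distorted partners at the transition state at B3LYP-D3(BJ)/def2-SVP in the gas phase.

How high is the barrier? The calculation gives a 29.5 kcal/mol barrier at ωB97M-V/def2-TZVP//B3LYP-D3(BJ)/def2-SVP in the gas phase, in free energy (harmonic, 1 atm), above the separated molecules. And where does the step end? It ends at a reaction energy of -9.3 kcal/mol at ωB97M-V/def2-TZVP//B3LYP-D3(BJ)/def2-SVP in the gas phase, in free energy (harmonic, 1 atm), between the separate, relaxed molecules of the two sides.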